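`C[C:5]#[N+:4][S-:7].C[C:2](C)=[CH:9]C=O>>C[C:5]1=[N:4][S:7][C@H:9](C=O)[C:2]1(C)C`

`C[C:5]#[N+:4][S-:7].C[C:2](C)=[CH:9]CC#N>>C[C:5]1=[N:4][S:7][C@H:9](CC#N)[C:2]1(C)C`

The two reactions drawn here belong to one class: read from left to right, each is a 1,3-dipolar cycloaddition of a nitrile sulfide to an alkene.

The single change between the two structures is the group on C9: the formyl member carries a formyl group there, the cyanomethyl member a cyanomethyl group, in which a methylene carbon joins C9 to a cyano group. The remaining atoms are common to both members. The nitrile sulfide is a three-atom chain of C5, N4 and S7, with a methyl group on C5, a positive formal charge on N4 and a negative formal charge on S7; C5-N4 is drawn as a triple bond. The alkene has its double bond between C2 and C9; C2 bears two methyl groups, and C9 bears one hydrogen and the changed group. Two bonds form, C5-C2 and S7-C9, and none breaks as drawn. C2-C9 drops to a single bond, and C5-N4 drops to a double bond. The changed group sits directly on C9, an atom that gains a bond, and next to C2. Each product is a five-membered ring containing adjacent sulfur and nitrogen atoms. In it, C5 carries the methyl group, C2 the two methyl groups, and C9, a drawn stereocentre, the formyl or cyanomethyl group.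

Gaps of 1.0 kcal/mol or less are left uncalled; the energies at both levels rest on the geometries optimised at B3LYP-D3(BJ)/def2-SVP; the two barriers have the same kind of zero: the separated molecules; the numbers compared are electronic energies in the gas phase. At B3LYP-D3(BJ)/def2-SVP the barrier is 5.8 kcal/mol for the formyl member and 7.2 kcal/mol for the cyanomethyl member; between the two lies a gap of 1.4 kcal/mol, the formyl member being the lower. At B3LYP-D3(BJ)/def2-TZVP the calculation gives 8.3 kcal/mol for the formyl member and 10.2 kcal/mol for the cyanomethyl member; the gap is 1.9 kcal/mol, and the lower barrier is the formyl member's. Going from B3LYP-D3(BJ)/def2-SVP to B3LYP-D3(BJ)/def2-TZVP, the barrier of the formyl member moves by +2.5 kcal/mol, that of the cyanomethyl member by +3.0 kcal/mol; taken as the cyanomethyl member's barrier less the formyl member's, the gap is +1.4 kcal/mol at B3LYP-D3(BJ)/def2-SVP and +1.9 kcal/mol at B3LYP-D3(BJ)/def2-TZVP, a move of 0.5 kcal/mol. Across 522 counted pairs of 364 reactions in this class, the sizes of the moves have these medians: 2.7 kcal/mol for a barrier, 0.4 kcal/mol for a gap; for eight of ten gaps the move is 0.8 kcal/mol or less; of the 284 pairs whose gap is called at B3LYP-D3(BJ)/def2-SVP, the order at B3LYP-D3(BJ)/def2-TZVP is the same in 254, the reverse in none and too close to call in 30; this pair is among those counted. Where a further pair of the class comes in, the gap at B3LYP-D3(BJ)/def2-TZVP is estimated as the gap at B3LYP-D3(BJ)/def2-SVP, plus or minus 0.8 kcal/mol in eight cases of ten; a barrier by itself moves by 2.7 kcal/mol in the median, at least twice as far as a gap (0.4 kcal/mol); these numbers leave aside how near either level comes to the truth. Worked on this pair: a move of 0.5 kcal/mol, within the allowance of 0.8 kcal/mol; the order of the two holds, with the formyl member the lower at B3LYP-D3(BJ)/def2-SVP as at B3LYP-D3(BJ)/def2-TZVP.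

How often such an estimate holds was counted on some computed cases of the class; for further cases it may hold less often.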